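Student: When `C[C@@H](O)CNC=O` falls apart into three small molecules in one step, what happens inside it on the way?

Tutor: Begin with the ring of atoms in which the bonds change. Read the labelled structure `C[C@@H:8]([OH:7])[CH2:1][NH:2][CH:3]=O` and walk round it: H7 sits on O7, O7 on C8, C8 on C1, C1 on N2, N2 on the formyl carbon C3. If H7 reaches across to C3, the loop is closed, and it counts six atoms. Everything that changes lies on that loop.

Now list the changes. C3-H7 forms. O7-H7 breaks. C8-C1 breaks. N2-C3 breaks. C8-O7 rises to a double bond, and C1-N2 rises to a double bond. Cutting the loop at three places leaves three fragments: `CC=O` from the carbinol end, `C=N` from the methylene and its nitrogen, and `C=O` from the formyl group with the hydrogen it has picked up.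

That leaves open questions. Does the hydrogen leave O7 and arrive at C3 in one motion? Where does N2-C3 stand relative to the other bonds? Where on the path does the transition state lie, and how high is it?

Two conventions are needed to follow the path. On the one hand, by bond order is meant the Wiberg bond order in the IAO basis. On the other, energies are given in electronic energy at B3LYP-D3(BJ)/def2-SVP in the gas phase, unless something else is named, and a barrier is counted from the minimum at the reactant end of the path.

Look at the hydrogen and at the carbon-carbon bond of the backbone at a point near the reactant end of the stretch: 25% into the stretch of the path in which the bonds change, the electronic energy at B3LYP-D3(BJ)/def2-SVP in the gas phase stands at 62.6 kcal/mol above the minimum at the reactant end of the path; C3-H7 is 1.69 Å long (bond order 0.10), O7-H7 is 1.00 Å long (0.75), C8-C1 is 2.34 Å long (0.62), N2-C3 is 1.41 Å long (1.13).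

The next thing to ask about is the hydrogen, which has one partner to leave and one to find. The calculation gives a plain answer: along the path O7-H7 and C3-H7 change together.

Then comes the amide bond, the third cut in the loop. How does its timing relate to the hydrogen's? According to the calculation, along the path C3-H7 changes before N2-C3. Set against the backbone bond, along the path C8-C1 changes before N2-C3.

Where is the top of the path? The calculation shows that the transition state lies at 40% of the stretch of the path in which the bonds change. Its height comes out as an 82.5 kcal/mol barrier in electronic energy above the minimum at the reactant end of the path at B3LYP-D3(BJ)/def2-SVP in the gas phase. A second treatment on the same geometry gives a 92.2 kcal/mol barrier in electronic energy above the minimum at the reactant end of the path at ωB97M-V/def2-TZVP//B3LYP-D3(BJ)/def2-SVP in the gas phase.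

Finally, go to the product end and look at how the three fragments stand to each other, above all across the bond between N2 and the formyl carbon: 98% into the stretch of the path in which the bonds change, the electronic energy at B3LYP-D3(BJ)/def2-SVP in the gas phase stands at 63.1 kcal/mol above the minimum at the reactant end of the path; C3-H7 is 1.12 Å long (bond order 0.89), O7-H7 is 2.24 Å long (0.01), C8-C1 is 2.89 Å long (0.01), N2-C3 is 1.99 Å long (0.31).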